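`C[C:7](=[O:5])[C:2](C(F)F)=[C:1]=[O:3].C[CH:10]=[O:6]>>C[C:7]1=[C:2](C(F)F)[C:1](=[O:3])[O:6][C@H:10](C)[O:5]1`

`C[C:7](=[O:5])[C:2](C(F)F)=[C:1]=[O:3].[CH2:10]=[O:6]>>C[C:7]1=[C:2](C(F)F)[C:1](=[O:3])[O:6][CH2:10][O:5]1`

The two reactions shown share their class: either one, taken from left to right as drawn, is a [4+2] cycloaddition of an alpha-oxoketene with a carbonyl compound to a 1,3-dioxin-4-one.

Both reactions start from one and the same alpha-oxoketene, `C[C:7](=[O:5])[C:2](C(F)F)=[C:1]=[O:3]`, whose ketene carbon C1 is joined to C2, and C2 in turn carries the difluoromethyl group and the acetyl carbon C7 with its oxygen O5. Its partner on the left-hand side is the carbonyl compound `C[CH:10]=[O:6]` in the methyl member and `[CH2:10]=[O:6]` in the hydrogen member, with carbonyl carbon C10 and oxygen O6. The right-hand side of each reaction is one molecule, `C[C:7]1=[C:2](C(F)F)[C:1](=[O:3])[O:6][C@H:10](C)[O:5]1` in the methyl member and `C[C:7]1=[C:2](C(F)F)[C:1](=[O:3])[O:6][CH2:10][O:5]1` in the hydrogen member, built around a six-membered ring. For both members, O5-C10 forms and C1-O6 forms; these two new bonds close the ring. Three double bonds are gone: O5-C7 drops to a single bond, C2-C1 drops to a single bond and C10-O6 drops to a single bond, while C7-C2 rises to a double bond. The one group changed is the substituent on C10, and on each side it sits directly on an atom whose bonds change. On the left-hand side, C10 carries a methyl group in the methyl member and, in that place, a hydrogen in the hydrogen member. On the right-hand side the group is still on C10, now the ring carbon between O5 and O6.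

Either member's reaction energy is a difference between the separate, relaxed molecules of the two sides: right-hand side less left-hand side; only the medium changes; the reaction energies stay electronic and at B3LYP-D3(BJ)/def2-SVP; the four numbers rest on the structures optimised in the gas phase; reaction energies are ranked with their signs, the more negative being the lower, and not ranked at 1.0 kcal/mol or less apart.

The methyl member's reaction energy in the gas phase amounts to -36.4 kcal/mol, the hydrogen member's to -38.6 kcal/mol: the hydrogen member is lower in reaction energy by 2.2 kcal/mol.

In a conductor-like polarizable continuum model of toluene the methyl member shows a reaction energy of -35.3 kcal/mol, the hydrogen member one of -38.0 kcal/mol: a difference of 2.7 kcal/mol, and the hydrogen member lies lower.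

The difference, the hydrogen member's reaction energy less the methyl member's, is what a formal exchange would cost or give: the hydrogen member's reaction forwards together with the methyl member's backwards.

As the medium changes, the methyl member's reaction energy shifts by +1.1 kcal/mol, the hydrogen member's by +0.6 kcal/mol; the difference between the two changes by 0.5 kcal/mol, from -2.2 kcal/mol to -2.7 kcal/mol.

For this class the count runs over 824 pairs, which draw on 468 reactions: the median shift of a reaction energy is 0.9 kcal/mol in size, the median change of a difference 0.3 kcal/mol; eight in ten differences change by 0.6 kcal/mol or less; ranking is possible in the gas phase for 551 pairs: in the conductor-like model of toluene the ranking comes out the same in 524, opposite in none, too close to call in 27; that count includes this pair.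

On a further pair from this class, take the difference as it stands in the gas phase and use that value in the conductor-like model of toluene: eight pairs out of ten stay within 0.6 kcal/mol; of the 551 ranked pairs the ranking survives in 524; single reaction energies are shifted at least twice as much, 0.9 kcal/mol against 0.3 kcal/mol in the median; whether the continuum model is right in itself, these counts do not say.

This pair's own difference changes by 0.5 kcal/mol between the two settings, within the rule's 0.6 kcal/mol; in the gas phase as in the conductor-like model of toluene, the lower reaction energy belongs to the hydrogen member.

How often such an estimate holds was counted on some computed cases of the class; for further cases it may hold less often.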